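Student: What does this allylic sulfoxide do along its reaction path, and how high is the barrier?

Tutor: Good question, and the place to begin is the drawing itself: `C[S@@:7](=[O:6])[CH2:1]/[CH:3]=[CH:8]/C1OCCO1>>C[S:7][O:6][C@H:8](C1OCCO1)[CH:3]=[CH2:1]`. On the left, S7 carries a methyl group and O6, and it is bonded to C1, a methylene carbon. C1 is joined to C3, and C3 is double-bonded to C8. C8 carries one hydrogen and the ring acetal group. The ring of that group has five atoms, two of them oxygen. None of its bonds changes in the drawing. On the right, O6 sits on C8, S7 still holds O6 and the methyl group, and C1 is the methylene end of a new vinyl group on C8. The drawing gives S7 a defined configuration on the left and C8 one on the right.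

Comparing the two sides, C8-O6 forms and C1-S7 breaks. C3-C1 rises to a double bond, while C8-C3 drops to a single bond, and S7-O6 drops to a single bond. The reacting atoms S7, O6, C8, C3 and C1 form a ring of five atoms at the transition state. The step drawn here, read from left to right, is a [2,3]-sigmatropic rearrangement of an allylic sulfoxide or selenoxide (the Mislow-Evans type).

Two conventions come in here, ahead of any number. Here the level is B3LYP-D3(BJ)/def2-SVP in the gas phase, energies are told in electronic energy and a barrier is measured from the minimum at the reactant end of the path, save where something else is named. By bond order is meant the Wiberg bond order in the IAO basis. Along the path the bonds change in one stage.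

Let us walk the path from the reactant end, watching the pair O6 and C8 and the pair S7 and C1. On the climb, look at C8-O6 and C1-S7: at 50% of the stretch of the path in which the bonds change, the electronic energy at B3LYP-D3(BJ)/def2-SVP in the gas phase is 11.1 kcal/mol above the minimum at the reactant end of the path, with C8-O6 at 2.25 Å (bond order 0.22), C1-S7 at 2.38 Å (0.45).

Where does the transition state lie? 61% of the stretch of the path in which the bonds change lies before the transition state.

How high is the barrier? On the path itself there is a barrier that comes to 12.0 kcal/mol above the minimum at the reactant end of the path, in electronic energy at B3LYP-D3(BJ)/def2-SVP in the gas phase. Beside it stands a barrier that comes to 25.9 kcal/mol above the minimum at the reactant end of the path, in electronic energy at ωB97M-V/def2-TZVP//B3LYP-D3(BJ)/def2-SVP in the gas phase.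

How far have the forming and breaking bonds changed at the transition state? The two forming and breaking bonds have made 47% of their change in bond order at the transition state, on average: by that measure (under 40% early, over 60% late) it is central; where it lies on the way, in per cent of the stretch, is another measure.

Turn again to C8-O6 and C1-S7, on the other side of the transition state: at 97% of the stretch of the path in which the bonds change, the electronic energy at B3LYP-D3(BJ)/def2-SVP in the gas phase is 0.4 kcal/mol below the minimum at the reactant end of the path, with C8-O6 at 1.49 Å (bond order 0.87), C1-S7 at 2.86 Å (0.05).

The point at 97% of that stretch is not the path's end: its energy stands 10.1 kcal/mol above the minimum at the product end of the path. The whole step has a reaction energy of -10.5 kcal/mol between the minima at the two ends of the path, in electronic energy at B3LYP-D3(BJ)/def2-SVP in the gas phase. Oxidised sulfur needs a larger basis than def2-SVP. On the same geometries the more reliable ωB97M-V/def2-TZVP gives this step a reaction energy of -0.1 kcal/mol. In solution an allylic sulfoxide is as a rule more stable than its sulfenate, so that rearrangement usually runs slightly uphill.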